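Take the reaction as drawn and read off what sits on or next to the reacting atoms: `O=c1o[cH:2][cH:3][cH:1][cH:4]1.O=C/[CH:7]=[CH:9]/C(F)(F)F>>O=C[C@@H:7]1[C@@H:4]2C(=O)O[C@@H:2]([CH:3]=[CH:1]2)[C@H:9]1C(F)(F)F`. In the ring on the left, C2 is bonded to the ring oxygen and C4 to the ring's carbonyl carbon, with C3 and C1 between them. In the partner, C7 carries the aldehyde group and C9 carries the trifluoromethyl group.

Which bonds change? C4-C7 forms and C2-C9 forms. C7-C9 drops to a single bond, C4-C1 and C3-C2 each drop to a single bond, and C1-C3 rises to a double bond. Between C2 and C4 the product has three bridges: the ring oxygen with the carbonyl carbon, C3 with C1, and C9 with C7.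

As drawn, from left to right, this step is a Diels-Alder reaction of a 2-pyrone with an alkene.

So you have two questions. How high is the barrier of this step, and how far does that number differ from one level to the next? The saddle point and the minima on both sides were optimised at B3LYP-D3(BJ)/def2-SVP, and every other level here is a single point on those structures. The level is B3LYP-D3(BJ)/def2-SVP in the gas phase and the energies are given in electronic energy, unless something else is named; a barrier is counted from the separated molecules.

What do you get from the optimisation itself? The calculation gives a 12.2 kcal/mol barrier at B3LYP-D3(BJ)/def2-SVP in the gas phase, in electronic energy, above the separated molecules. For the step as a whole you have a reaction energy of -26.3 kcal/mol at B3LYP-D3(BJ)/def2-SVP in the gas phase, in electronic energy, between the separate, relaxed molecules of the two sides.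

What happens when you exchange only the basis set? The single point delivers a 17.8 kcal/mol barrier at B3LYP-D3(BJ)/def2-TZVP//B3LYP-D3(BJ)/def2-SVP in the gas phase, in electronic energy, above the separated molecules. The step as a whole comes to a reaction energy of -17.4 kcal/mol at B3LYP-D3(BJ)/def2-TZVP//B3LYP-D3(BJ)/def2-SVP in the gas phase, in electronic energy, between the separate, relaxed molecules of the two sides. Set against B3LYP-D3(BJ)/def2-SVP, B3LYP-D3(BJ)/def2-TZVP//B3LYP-D3(BJ)/def2-SVP raises the barrier, counted from the separated molecules, by 5.6 kcal/mol, both in electronic energy in the gas phase.

Now take a second functional, with two basis sets in turn. The first pairing yields a 12.3 kcal/mol barrier at M06-2X/6-31G(d)//B3LYP-D3(BJ)/def2-SVP in the gas phase, in electronic energy, above the separated molecules. For the whole step you read a reaction energy of -33.3 kcal/mol at M06-2X/6-31G(d)//B3LYP-D3(BJ)/def2-SVP in the gas phase, in electronic energy, between the separate, relaxed molecules of the two sides. Set against B3LYP-D3(BJ)/def2-SVP, M06-2X/6-31G(d)//B3LYP-D3(BJ)/def2-SVP moves the barrier, counted from the separated molecules, by 0.1 kcal/mol, which counts as about the same, both in electronic energy in the gas phase.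

And the second pairing? It brings a 16.8 kcal/mol barrier at M06-2X/def2-TZVP//B3LYP-D3(BJ)/def2-SVP in the gas phase, in electronic energy, above the separated molecules. The whole step stands at a reaction energy of -26.6 kcal/mol at M06-2X/def2-TZVP//B3LYP-D3(BJ)/def2-SVP in the gas phase, in electronic energy, between the separate, relaxed molecules of the two sides. Set against B3LYP-D3(BJ)/def2-SVP, M06-2X/def2-TZVP//B3LYP-D3(BJ)/def2-SVP raises the barrier, counted from the separated molecules, by 4.6 kcal/mol, both in electronic energy in the gas phase.

Last comes a third functional with its own basis set. Here you find an 18.0 kcal/mol barrier at ωB97X-D/6-311+G(d,p)//B3LYP-D3(BJ)/def2-SVP in the gas phase, in electronic energy, above the separated molecules. The whole step comes out with a reaction energy of -29.0 kcal/mol at ωB97X-D/6-311+G(d,p)//B3LYP-D3(BJ)/def2-SVP in the gas phase, in electronic energy, between the separate, relaxed molecules of the two sides. Set against B3LYP-D3(BJ)/def2-SVP, ωB97X-D/6-311+G(d,p)//B3LYP-D3(BJ)/def2-SVP raises the barrier, counted from the separated molecules, by 5.8 kcal/mol, both in electronic energy in the gas phase.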